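`CO[C:9]1=[CH:3][CH:6]=[CH:1][CH2:5][S:8]1`

The methoxy group sits on C9, right next to S8. The other neighbour of S8 is the methylene carbon C5. The reactant is a six-membered ring with two carbon-carbon double bonds, one joining C9 to C3 and one joining C6 to C1. The step as drawn is `CO[C:9]1=[CH:3][CH:6]=[CH:1][CH2:5][S:8]1>>CO[C:9](/[CH:3]=[CH:6]\[CH:1]=[CH2:5])=[S:8]`.

As drawn, from left to right, this step is a six-electron ring opening of a 2H-thiopyran, in which the bond from sulfur to the saturated ring carbon breaks, to an open-chain thiocarbonyl compound with a cis middle double bond.

What must change in the drawing? S8-C5 breaks. S8-C9, C5-C1 and C6-C3 each rise to a double bond, while C1-C6 and C3-C9 each drop to a single bond. The methoxy group stays on C9.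

How uphill should the opening be, and how high should its barrier stand? The forecaster reasoned that the methoxy group would stabilize the new carbon-sulfur double bond somewhat. It reasoned that this double bond would still be weak against the bonds it replaces. The forecaster argued that the cis arrangement across the central bond would add a further cost. The forecaster concluded that the open form would lie above the ring. The forecaster assumed that the long and soft bond to sulfur would limit the distortion cost. It judged that the uphill energy balance would push the transition state late.

How high is the climb? The level is ωB97M-V/def2-TZVP//B3LYP-D3(BJ)/def2-SVP in the gas phase, the energies are given in electronic energy and a barrier is counted from the reactant at its lowest located minimum, unless something else is named. The calculation finds a barrier of 25.8 kcal/mol in electronic energy above the reactant at its lowest located minimum at ωB97M-V/def2-TZVP//B3LYP-D3(BJ)/def2-SVP in the gas phase. The blind forecast of 32.0 kcal/mol for the barrier in electronic energy above the reactant at its lowest located minimum at ωB97M-V/def2-TZVP//B3LYP-D3(BJ)/def2-SVP in the gas phase proved 6.2 kcal/mol too high.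

What do the other kinds of energy make of that climb? Zero-point energy brings a barrier of 24.5 kcal/mol in electronic energy with zero-point energy above the reactant at its lowest located minimum at ωB97M-V/def2-TZVP//B3LYP-D3(BJ)/def2-SVP in the gas phase. Enthalpy comes next, with a barrier of 24.5 kcal/mol in enthalpy above the reactant at its lowest located minimum at ωB97M-V/def2-TZVP//B3LYP-D3(BJ)/def2-SVP in the gas phase. Free energy yields a barrier of 24.6 kcal/mol in free energy (harmonic, 1 atm) above the reactant at its lowest located minimum at ωB97M-V/def2-TZVP//B3LYP-D3(BJ)/def2-SVP in the gas phase. The treatment of the low modes gives a barrier of 24.6 kcal/mol in free energy (low modes after Grimme, 1 atm) above the reactant at its lowest located minimum at ωB97M-V/def2-TZVP//B3LYP-D3(BJ)/def2-SVP in the gas phase.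

The standard state of a free energy names the reference to which it is counted: for a dissolved species, a fixed concentration of each molecule. Taken at that concentration, the harmonic treatment gives a barrier of 24.6 kcal/mol in free energy (harmonic, 1 M) above the reactant at its lowest located minimum at ωB97M-V/def2-TZVP//B3LYP-D3(BJ)/def2-SVP in the gas phase. Both changes at once leave a barrier of 24.6 kcal/mol in free energy (low modes after Grimme, 1 M) above the reactant at its lowest located minimum at ωB97M-V/def2-TZVP//B3LYP-D3(BJ)/def2-SVP in the gas phase.

From which point is the climb counted? The figures so far start from one zero. The path's own end offers a second zero, which carries a barrier of 23.5 kcal/mol in electronic energy above the minimum at the reactant end of the path at ωB97M-V/def2-TZVP//B3LYP-D3(BJ)/def2-SVP in the gas phase.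

Where does the step lead? The opening carries a 6.3 kcal/mol reaction energy in electronic energy between the reactant and the product, each at its lowest located minimum at ωB97M-V/def2-TZVP//B3LYP-D3(BJ)/def2-SVP in the gas phase. The blind forecast of 9.0 kcal/mol for the reaction energy in electronic energy between the reactant and the product, each at its lowest located minimum at ωB97M-V/def2-TZVP//B3LYP-D3(BJ)/def2-SVP in the gas phase proved 2.7 kcal/mol too high. The path spans an 11.5 kcal/mol reaction energy in electronic energy between the minima at the two ends of the path at ωB97M-V/def2-TZVP//B3LYP-D3(BJ)/def2-SVP in the gas phase. The geometry method gives a 5.9 kcal/mol reaction energy in electronic energy between the minima at the two ends of the path at B3LYP-D3(BJ)/def2-SVP in the gas phase.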